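Which bonds have to be made and broken between the labelled atoms of `C/[N:2]=[N+:5](\C)[N-:7]C(=O)C(F)F.CS[C:1]#[CH:4]>>CS[C:1]1=[CH:4][N:2](C)[N:5](C)[N:7]1C(=O)C(F)F`?

The step drawn here, read from left to right, is a 1,3-dipolar cycloaddition of an azimine to an alkyne.

N2-C4 and N7-C1 are the two new bonds of the product side, and no bond breaks. The azimine on the left is an open chain of three nitrogens, N2, N5 and N7, with a formal positive charge on the central N5 and a formal negative charge on N7. N2-N5 is drawn there as a double bond, and it drops to a single bond in the product. The other molecule is a terminal alkyne, and its triple bond C4-C1 appears as a double bond on the product side. On the right stands one molecule, a five-membered ring of three nitrogens and two carbons, drawn with no formal charge on any atom. N2 and N5 each carry a methyl group. N7 carries the difluoroacetyl group, attached through its carbonyl carbon. C1 carries the methylthio group, attached through sulfur, and C4 carries the one hydrogen of the alkyne. The drawn connectivity places the acylated N7 on the sulfur-bearing C1, and the methylated N2 on the hydrogen-bearing C4.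

Both reaction energies are taken between the separate, relaxed molecules of the two sides, the reactant side's energy being taken off the product side's; a single level serves throughout, B3LYP-D3(BJ)/def2-SVP in the gas phase, for geometries and harmonic frequencies too; in this class two molecules become one. The correction of this step is +4.3 kcal/mol: its reaction energy is -65.6 kcal/mol in electronic energy and -61.3 kcal/mol with zero-point energy. The correction is a change in zero-point energy, the energy that every vibration keeps even at absolute zero: two molecules end as one, so free motion has turned into further vibrations, and the product side holds more zero-point energy. Whatever the class, over 22,029 computed steps in which two molecules become one, the largest with 28 non-hydrogen atoms, the correction has a median of +4.5 kcal/mol, and four in five lie between +3.4 kcal/mol and +5.6 kcal/mol; a step of an unknown class can go by this: add 4.5 kcal/mol to its electronic reaction energy, give or take 1.1 kcal/mol. That margin comes from the classes counted, most of them cycloadditions, and holds less often outside them. Within the class, over 413 counted steps, the correction has its median at +4.1 kcal/mol; +3.6 kcal/mol to +4.5 kcal/mol holds four of five; this step lies inside that range. The reaction energy with zero-point energy of a further step of this class is estimated by its electronic reaction energy plus 4.1 kcal/mol, the margin being 0.5 kcal/mol (how far that range reaches from its median); both margins are on the correction between the two kinds of energy, neither on the level's own error. For this step the coarser estimate is -61.1 kcal/mol, the computed value -61.3 kcal/mol: 0.2 kcal/mol away, inside the coarser rule's margin of 1.1 kcal/mol. Worked with the class's median, -65.6 kcal/mol plus 4.1 kcal/mol comes to -61.5 kcal/mol, 0.2 kcal/mol from the computed -61.3 kcal/mol, inside the class's margin of 0.5 kcal/mol; on this step neither rule is the closer. With the geometries unchanged, a better level, ωB97M-V/def2-TZVP, gives this step an electronic reaction energy of -61.1 kcal/mol.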